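`COc1ccc(-[c:7]2[n:4][n:8][cH:5][n:9][n:3]2)cc1.CO[C:11]#[CH:6]`

The bonds to make are C7-C11 and C5-C6, and I read them from the step as drawn: `COc1ccc(-[c:7]2[n:4][n:8][cH:5][n:9][n:3]2)cc1.CO[C:11]#[CH:6]>>COc1ccc([C@@:7]23[N:4]=[N:8][C@@H:5]([N:9]=[N:3]2)[CH:6]=[C:11]3OC)cc1`. No bond is drawn as broken. I start with the six-membered azine ring, whose atoms run C7, N4, N8, C5, N9, N3. C7 carries the methoxyphenyl group. C5 carries a hydrogen. The alkyne brings C11, which bears the methoxy group, and C6, which bears a hydrogen. C11 goes to C7 and C6 goes to C5, so the alkyne bridges the two ring carbons. C11-C6 ends up drawn as a double bond. N3-N9 rises to a double bond, and N4-N8 does too. C7-N3 and C7-N4 each drop to a single bond, and so do N9-C5 and N8-C5.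

The step drawn here, read from left to right, is a Diels-Alder reaction of an azine with an alkyne.

Now I fix the structures. The saddle point and the minima on both sides were optimised at B3LYP-D3(BJ)/def2-SVP in the gas phase. Every other level I use is a single point on those structures. That leaves three questions. How high is the barrier at the level of the geometry? What is the reaction energy there? How far do these two numbers differ at the other levels?

Unless something else is named, an energy here is an electronic energy at B3LYP-D3(BJ)/def2-SVP in the gas phase and a barrier is counted from the separated molecules. The calculation gives a barrier of 11.6 kcal/mol in electronic energy above the separated molecules at B3LYP-D3(BJ)/def2-SVP in the gas phase. Across the step I find a -41.7 kcal/mol reaction energy in electronic energy between the separate, relaxed molecules of the two sides at B3LYP-D3(BJ)/def2-SVP in the gas phase.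

I take the basis set next. I swap it and keep the dispersion term. This single point has a barrier of 9.4 kcal/mol in electronic energy above the separated molecules at B3LYP-D3(BJ)/6-31G(d)//B3LYP-D3(BJ)/def2-SVP in the gas phase. Across the step it shows a -44.8 kcal/mol reaction energy in electronic energy between the separate, relaxed molecules of the two sides at B3LYP-D3(BJ)/6-31G(d)//B3LYP-D3(BJ)/def2-SVP in the gas phase. Going from B3LYP-D3(BJ)/def2-SVP to B3LYP-D3(BJ)/6-31G(d)//B3LYP-D3(BJ)/def2-SVP, in electronic energy in the gas phase, lowers the barrier, counted from the separated molecules, by 2.2 kcal/mol.

Now the dispersion term itself. I go back to the basis set of the geometry and remove the term. Here I have a barrier of 22.1 kcal/mol in electronic energy above the separated molecules at B3LYP/def2-SVP//B3LYP-D3(BJ)/def2-SVP in the gas phase. Across the step I have a -33.0 kcal/mol reaction energy in electronic energy between the separate, relaxed molecules of the two sides at B3LYP/def2-SVP//B3LYP-D3(BJ)/def2-SVP in the gas phase. At B3LYP-D3(BJ)/def2-SVP, in electronic energy, the D3(BJ) dispersion term lowers the barrier, counted from the separated molecules, by 10.5 kcal/mol.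

One level remains, which pairs the swapped basis set with the term removed. It has a barrier of 19.9 kcal/mol in electronic energy above the separated molecules at B3LYP/6-31G(d)//B3LYP-D3(BJ)/def2-SVP in the gas phase. Across the step stands a -36.1 kcal/mol reaction energy in electronic energy between the separate, relaxed molecules of the two sides at B3LYP/6-31G(d)//B3LYP-D3(BJ)/def2-SVP in the gas phase. Going from B3LYP-D3(BJ)/def2-SVP to B3LYP/6-31G(d)//B3LYP-D3(BJ)/def2-SVP, in electronic energy in the gas phase, raises the barrier, counted from the separated molecules, by 8.3 kcal/mol.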